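A: Start with the drawings. Take the formyl member, `O=C[c:5]1[nH]cn[cH:9]1>>O=C[C@H:5]1NC=[N+]=[C-:9]1`. The ring has five atoms, two of them nitrogen. C5 and C9 are neighbours in that ring. C9 bears H9 and is bonded to the ring nitrogen that has no hydrogen. C5 bears the formyl group and is bonded to the ring nitrogen that does have a hydrogen.

B: And what happens to H9?

A: It moves over to the neighbouring carbon. C9-H9 breaks and C5-H9 forms. C5, C9 and H9 make a ring of three atoms at the transition state. In the product as drawn, C5 has four single bonds, and C9 carries a formal negative charge next to a nitrogen with a formal positive charge.

B: What differs across the series?

A: Only the group on C5, the carbon that takes up H9. After the formyl member come the hydroxy member `O[c:5]1[cH:9]nc[nH]1`, the methoxy member `CO[c:5]1[cH:9]nc[nH]1` and the hydrogen member `[cH:9]1[cH:5][nH]cn1`. As drawn they fall into groups. Two members have an oxygen atom directly on C5. One has a carbonyl carbon there. One has only a hydrogen atom.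

B: The varied group sits on a reacting atom itself, then. What would one expect for the barriers before seeing any energy?

A: The forecaster pictured the bridged hydrogen as a hydride shared between the two carbons. It reasoned that C5 would carry partial positive charge at the transition state. Oxygen lone pairs on C5 should steady that charge, in the forecaster's view. The forecaster judged methoxy to be the slightly stronger donor of the two, so it expected methoxy to be easiest and hydroxy to come next. The plain ring would have no such help and should sit in the middle. The formyl group was expected to pull density away from C5, and the forecaster thought that it would also give up its conjugation with the ring as C5 becomes saturated. The forecaster concluded that formyl should face the hardest climb.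

B: Fine. Before any energy, state the convention.

A: Throughout, energies are given in electronic energy at ωB97M-V/def2-TZVP//B3LYP-D3(BJ)/def2-SVP in the gas phase, unless something else is named, and a barrier is counted from the minimum at the reactant end of the path.

B: Then the ranking.

A: On the sequence, the forecast that the barriers would rise in the order the methoxy member, the hydroxy member, the hydrogen member and the formyl member does not hold: in rising order of the barrier: the hydroxy member, 76.1 kcal/mol; the methoxy member, 77.8 kcal/mol, and the hydrogen member, 78.4 kcal/mol, about the same; the formyl member, 82.9 kcal/mol.

B: How wide is the spread at this level?

A: The calculation gives a range of 6.8 kcal/mol between the lowest and the highest value of the barrier in the series. At the level of the geometries it gives a range of 7.4 kcal/mol between the lowest and the highest value of the barrier at B3LYP-D3(BJ)/def2-SVP in the series.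

B: All of these climbs end in a product with separated formal charges. Where do the products lie?

A: At this level of theory, in rising order of the reaction energy in electronic energy between the minima at the two ends of the path at ωB97M-V/def2-TZVP//B3LYP-D3(BJ)/def2-SVP in the gas phase: the hydrogen member, 67.8 kcal/mol, and the hydroxy member, 68.1 kcal/mol, about the same; the methoxy member, 71.6 kcal/mol; the formyl member, 73.8 kcal/mol.

B: Does the reaction energy go along with the barrier here?

A: Among the four members, in every pair that differs in both, the lower barrier at ωB97M-V/def2-TZVP goes with the lower reaction energy between the minima at the two ends of the path; in one further pair the barrier differs though the reaction energy does not.

B: Now the place of the saddle point on the path. Define your terms before you speak of progress or charge.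

A: Here by bond order is meant the Wiberg bond order in the IAO basis, by charge the IAO charge, at B3LYP-D3(BJ)/def2-SVP. On the position, the calculation finds that the transition state is late in all four members.

B: Then the geometry of the three-atom ring. Where is H9 in the formyl member?

A: At this level, C5-H9 at the transition state of the formyl member, 1.24 Å, is shorter than C9-H9, 1.42 Å.

B: And with oxygen on C5?

A: For the hydroxy case the calculation gives that C9-H9 at the transition state of the hydroxy member, 1.51 Å, is longer than C5-H9, 1.22 Å. In terms of progress, at the transition state of the hydroxy member, C9-H9 and C5-H9 are about equally far along. The methoxy case has its own statement: C9-H9 and C5-H9 are about equally far along at the transition state of the methoxy member.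

B: Put the breaking bond side by side for all four.

A: The optimised saddle points give, in rising order of the length of C9-H9 at the transition state: the formyl member, 1.42 Å, and the hydrogen member, 1.42 Å, about the same; the hydroxy member, 1.51 Å, and the methoxy member, 1.53 Å, about the same.

B: Does that distance go along with the barrier?

A: Among the four members, in every pair that differs in both, the lower barrier in electronic energy above the minimum at the reactant end of the path at ωB97M-V/def2-TZVP//B3LYP-D3(BJ)/def2-SVP in the gas phase goes with the longer C9-H9 distance at the transition state; in two further pairs the barrier differs though that distance does not.

B: Next the charges. The forecaster's argument rested on C5. What does C5 carry at the saddle point?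

A: The charge analysis gives, in rising order of the charge on C5 at the transition state: the hydrogen member, -0.13 e; the formyl member, -0.05 e; the hydroxy member, 0.20 e, and the methoxy member, 0.20 e, about the same. By this analysis, the forecast of a partial positive charge on C5 holds for the hydroxy and methoxy members, but not for the hydrogen and formyl members.

B: And the migrating hydrogen itself, which the forecaster pictured as a hydride?

A: For H9 the same analysis gives, in rising order of the charge on H9 at the transition state: the methoxy member, 0.19 e, and the hydroxy member, 0.20 e, about the same; the hydrogen member, 0.23 e, and the formyl member, 0.24 e, about the same. H9 is positive in every member, so by this measure the forecaster's picture of a hydride does not hold.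

B: What of the carbon that H9 leaves?

A: The two ends of the barrier ranking can stand for it. The analysis finds C9 with a charge of -0.24 e at the transition state of the hydroxy member and C9 with a charge of -0.21 e at the transition state of the formyl member.

B: Back to H9. Does its charge go along with the barrier?

A: Among the four members, in every pair that differs in both, the lower barrier goes with the more negative charge on H9 at the transition state; in two further pairs the barrier differs though that charge does not.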